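Bonds to make and break, by their atom labels, straight off this drawing: `CS[C:6](=[S:7])[O:5][CH2:2][CH2:9]C(F)(F)C(F)(F)F>>CS[C:6]([SH:7])=[O:5].FC(F)(F)C(F)(F)[CH:9]=[CH2:2]`. The step drawn here, read from left to right, is a Chugaev elimination. One bond forms, H9-S7. Two bonds break, H9-C9 and C2-O5. Note to self: one molecule goes in, two come out, and every species is neutral as drawn, with no formal charges anywhere.

Start with the reactant, `CS[C:6](=[S:7])[O:5][CH2:2][CH2:9]C(F)(F)C(F)(F)F`, a xanthate ester. C6 is its central carbon, with three neighbours: S7 through a double bond, O5 through a single bond, and an unlabelled sulfur that carries a methyl group. That methylthio group is bonded to C6 on both sides of the arrow, and none of its bonds is on my list of changes.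

O5 carries an unbranched chain. C2 is a methylene bonded to O5 and to C9. C9 is a second methylene, with H9 as one of its two hydrogens and a pentafluoroethyl group as its remaining substituent. That group is a difluoromethylene carbon joined to a trifluoromethyl group. All five fluorines stand on those two outer carbons, and C2 and C9 bear none.

Going round the reacting atoms at the saddle point gives a ring of six: H9, S7, C6, O5, C2, C9.

Now what is new in the products. In `CS[C:6](=[O:5])[SH:7]`, O5-C6 rises to a double bond, C6-S7 drops to a single bond, and S7 bears the former H9 as a thiol. In `[CH2:2]=[CH:9]C(F)(F)C(F)(F)F`, C9-C2 rises to a double bond: C2 is now a terminal methylene, and C9 bears one hydrogen and the pentafluoroethyl group.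

Barriers from the reactant at its lowest located minimum, in electronic energy, in the gas phase, on geometries optimised at B3LYP-D3(BJ)/def2-SVP. 40.1 kcal/mol at B3LYP-D3(BJ)/def2-SVP, 44.6 kcal/mol at ωB97M-V/def2-TZVP: this step's barrier moves by +4.5 kcal/mol between the two. Among the 105 steps of its class computed alike the median move is +6.2 kcal/mol; between +5.3 kcal/mol and +7.5 kcal/mol lie eight of ten: this step lies under the lower end of that span. The barrier at B3LYP-D3(BJ)/def2-SVP with the class's median added came within 1.3 kcal/mol of the barrier at ωB97M-V/def2-TZVP in eight of ten or more of these steps: allow for as much on a next step of the class. For this step the sum did not come within the allowance: 46.3 kcal/mol, 1.7 kcal/mol from its barrier at ωB97M-V/def2-TZVP; without the median added the miss is 4.5 kcal/mol; this step is itself among the 105 steps counted.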